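Which bonds change in the step `C[C:8]#[N+:6][O-:5].C[C@@H](Br)[CH:2]=[O:1]>>C[C@@H](Br)[C@@H:2]1[O:5][N:6]=[C:8](C)[O:1]1`, and where does its barrier stand among the steps of its class?

The nitrile oxide `C[C:8]#[N+:6][O-:5]` carries a methyl group on C8. C8 is triply bonded to N6, which bears the formal positive charge, and N6 is singly bonded to O5, which bears the formal negative charge. The aldehyde `C[C@@H](Br)[CH:2]=[O:1]` has its reacting carbon C2 double-bonded to O1. C2 also bears one hydrogen and is joined to a neighbouring stereocentre that holds a bromine, a methyl group and a hydrogen. Both reactants are open chains as drawn.

The step drawn here, read from left to right, is a 1,3-dipolar cycloaddition of a nitrile oxide to a carbonyl group.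

The three-atom chain C8, N6, O5 of the nitrile oxide meets the two-atom unit C2, O1 of the aldehyde. Two bonds form: C8-O1 joins the nitrile oxide carbon to the carbonyl oxygen, and O5-C2 joins the nitrile oxide oxygen to the carbonyl carbon. C8-N6 drops to a double bond, and O1-C2 drops to a single bond. At the saddle point, the reacting atoms form a ring of five atoms. The stereocentre next to C2 keeps its bromine, methyl group and hydrogen as drawn.

The product `C[C:8]1=[N:6][O:5][C@@H:2]([C@@H](C)Br)[O:1]1` holds a new five-membered ring of C2, O5, N6, C8 and O1 in that sequence, and its formal charges are gone. C8 bears the methyl group and a double bond to N6, while C2, now a stereocentre, bears a hydrogen and the bromine-bearing side chain.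

Electronic energies in the gas phase, barriers from the separated molecules; both levels on geometries from B3LYP-D3(BJ)/def2-SVP. Between M06-2X/def2-TZVP and ωB97M-V/def2-TZVP this step's barrier moves by -3.2 kcal/mol: from 11.6 kcal/mol to 8.4 kcal/mol. The 42 steps of its class computed alike show -3.3 kcal/mol in the median for that change, eight of ten between -3.6 kcal/mol and -2.8 kcal/mol: this step lies inside that span. What to allow for on a next step of this class computed alike: 0.5 kcal/mol around the barrier at M06-2X/def2-TZVP with the class's median added, as in eight of ten or more of these steps. This step's own sum, 8.3 kcal/mol, misses its barrier at ωB97M-V/def2-TZVP by 0.1 kcal/mol: within the allowance; taken as it is, the barrier at M06-2X/def2-TZVP misses that at ωB97M-V/def2-TZVP by 3.2 kcal/mol; this step is itself among the 42 steps counted.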